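Trace the step `CC[C@@:5]1(c2cccc(C#N)c2)[CH2:9][C:1](=O)[O:3]1>>CC[C:5](c1cccc(C#N)c1)=[CH2:9].O=[C:1]=[O:3]` along its path from reactant to products, and state where the transition state lies and in which sequence the bonds change.

The reactant is built on a four-membered ring of three carbons and one oxygen. C5 bears an ethyl group, an aryl ring with a cyano group in the meta position, and the ring oxygen O3. C9 is a methylene group that links C5 to C1. C1 is the carbonyl carbon, bonded to C9, to O3 and to the exocyclic oxygen. C5-O3 links the carbon with the ethyl and aryl groups to the ring oxygen, and C9-C1 links the methylene to the carbonyl carbon. Two ring bonds break, C9-C1 and C5-O3. C9-C5 rises to a double bond in the alkene, and O3-C1 rises to a double bond in carbon dioxide. C5 and C9 end up in the alkene `[CH2:9]=[C:5](CC)c1cccc(C#N)c1`, C1 and O3 in `O=C=O`. C5 is the stereocentre of the reactant, and the alkene has none. The ethyl group, the aryl ring and the cyano group keep their bonds as drawn.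

As drawn, from left to right, this step is a loss of carbon dioxide from a beta-lactone ([2+2] cycloreversion to an alkene).

For the energies that come next, barriers are counted from the minimum at the reactant end of the path; unless something else is named they are given in electronic energy, in the gas phase, at B3LYP-D3(BJ)/def2-SVP. For what the bonds do, bond orders are Wiberg bond orders in the IAO basis.

The bonds to look at are C5-O3 and C9-C1. At 3% of the stretch of the path in which the bonds change the electronic energy at B3LYP-D3(BJ)/def2-SVP in the gas phase is 9.1 kcal/mol above the minimum at the reactant end of the path, with C9-C1 at 1.52 Å (bond order 0.94), C5-O3 at 1.67 Å (0.78).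

Do the two bonds change together or one after the other? Along the path C5-O3 changes before C9-C1. C5-O3 is half changed at 38% of the stretch of the path in which the bonds change, and C9-C1 is half changed at 62% of that stretch. Along the path the bonds change in one stage.

Where does the transition state lie? The transition state comes at 55% of the stretch of the path in which the bonds change. Judged by how far the bond changes have come, the transition state is central, and C5-O3 is further along than C9-C1 at the transition state.

How high is the transition state? The calculation gives a barrier of 33.2 kcal/mol in electronic energy above the minimum at the reactant end of the path at B3LYP-D3(BJ)/def2-SVP in the gas phase. Beside it stands a barrier of 38.7 kcal/mol in electronic energy above the minimum at the reactant end of the path at ωB97M-V/def2-TZVP//B3LYP-D3(BJ)/def2-SVP in the gas phase.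

The two bonds to read at the saddle point are again C5-O3 and C9-C1. At 55% of the stretch of the path in which the bonds change the electronic energy at B3LYP-D3(BJ)/def2-SVP in the gas phase is 33.2 kcal/mol above the minimum at the reactant end of the path, with C9-C1 at 1.74 Å (bond order 0.61), C5-O3 at 2.21 Å (0.16).

The point at 55% of that stretch is not the path's end: its energy stands 47.0 kcal/mol above the minimum at the product end of the path. The step has a reaction energy in electronic energy between the minima at the two ends of the path at B3LYP-D3(BJ)/def2-SVP in the gas phase that comes to -13.8 kcal/mol.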